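Exam question: follow the step `Fc1cc(F)cc([C:4](=[O:7])/[CH:8]=[CH:6]\[O:9][SiH3:1])c1>>Fc1cc(F)cc(/[C:4]([O:7][SiH3:1])=[CH:8]/[CH:6]=[O:9])c1` along its path, name the bonds that change, and say where the transition state lies and how high the barrier is.

Answer: at the reactant end of the path, Si1 carries three hydrogens and its one bond to oxygen goes to O9. O9 stands on C6, C6 is double-bonded to C8, C8 is joined to C4, and C4 carries the carbonyl oxygen O7 and the aryl ring. That ring holds two fluorine atoms, each meta to C4, and it looks alike on both sides of the drawing. O7 and O9 are the two ends of one five-atom chain, O7, C4, C8, C6, O9, and Si1 stands at the O9 end.

As drawn, from left to right, this step is a 1,5-shift of a silyl group between the two oxygens of a silyl enol ether of a 1,3-dicarbonyl compound.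

Reading the two sides against each other gives the changes. O7-Si1 forms and O9-Si1 breaks, so the silyl group ends on O7. Inside the chain, C4-C8 rises to a double bond, C6-O9 rises to a double bond, O7-C4 drops to a single bond and C8-C6 drops to a single bond. The carbonyl group of the right-hand side stands at the C6 end of the chain, and the oxygen bearing silicon stands at the C4 end.

For the bonds at silicon, by bond order is meant the Wiberg bond order in the IAO basis, by charge the IAO charge. For the energies, energies are given in electronic energy at B3LYP-D3(BJ)/def2-SVP in the gas phase, unless something else is named, and a barrier is counted from the minimum at the reactant end of the path.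

The atoms to look at are Si1, O7 and O9. In the calculation, 2% into the stretch of the path in which the bonds change, the electronic energy at B3LYP-D3(BJ)/def2-SVP in the gas phase stands at 0.5 kcal/mol above the minimum at the reactant end of the path; O7-Si1 is 2.37 Å long (bond order 0.16), O9-Si1 is 1.74 Å long (0.68).

Where does the transition state lie? The transition state lies at 58% of the stretch of the path in which the bonds change.

How far have O7-Si1 and O9-Si1 changed at that point? The two forming and breaking bonds have made 50% of their change in bond order at the transition state, on average: by that measure (under 40% early, over 60% late) it is central; where it lies on the way, in per cent of the stretch, is another measure.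

How high is the saddle point? The climb to it comes out as a 5.9 kcal/mol barrier in electronic energy above the minimum at the reactant end of the path at B3LYP-D3(BJ)/def2-SVP in the gas phase. Beside it stands a 6.1 kcal/mol barrier in electronic energy above the minimum at the reactant end of the path at ωB97M-V/def2-TZVP//B3LYP-D3(BJ)/def2-SVP in the gas phase.

Along the path the bonds change in one stage.

Now look again at O7-Si1 and O9-Si1. On the computed path, 99% into the stretch of the path in which the bonds change, the electronic energy at B3LYP-D3(BJ)/def2-SVP in the gas phase stands at 1.2 kcal/mol above the minimum at the reactant end of the path; O7-Si1 is 1.74 Å long (bond order 0.67), O9-Si1 is 2.35 Å long (0.17).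

The step as a whole comes with a reaction energy of 1.0 kcal/mol in electronic energy between the minima at the two ends of the path at B3LYP-D3(BJ)/def2-SVP in the gas phase.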